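`CC(C)C/[CH:5]=[CH:2]/[CH2:9][SiH:6](C)C>>CC(C)C[C@H:5]([CH:2]=[CH2:9])[SiH:6](C)C`

`C[SiH:6](C)[CH2:9]/[CH:2]=[CH:5]/Oc1ccccc1>>C[SiH:6](C)[C@H:5](Oc1ccccc1)[CH:2]=[CH2:9]`

The two reactions shown share their class: either one, taken from left to right as drawn, is a 1,3-silyl shift of an allylsilane.

Notes to self: the core is common to both reactions, a dimethylsilyl group (Si6 with its hydrogen and two methyls) and a three-carbon chain C9, C2, C5. On the left-hand side of the isobutyl member and of the phenoxy member alike, Si6 is bonded to C9, a methylene carbon, and the double bond lies between C2 and C5. On the right-hand side, Si6 is bonded to C5, and C9 is the methylene end of a vinyl group joined to C5 through C2. Bond changes, once for both: Si6-C5 forms and Si6-C9 breaks. C9-C2 rises to a double bond, and C2-C5 drops to a single bond.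

One group differs between the members: the group on C5. In the isobutyl member it is an isobutyl group, attached through its methylene carbon. In the phenoxy member it is a phenoxy group, attached through oxygen. On both sides it stands directly on C5, an atom whose bonds change. On the left, C5 is an alkene carbon at the chain end opposite Si6. On the right, the group and Si6 share C5.

The four numbers rest on the structures optimised in the gas phase; what is compared throughout is the electronic reaction energy at B3LYP-D3(BJ)/def2-SVP; a difference of 1.0 kcal/mol or less is too close to call; above that, the lower reaction energy is the more negative or less positive one; for both members the reaction energy is taken between the reactant and the product, each at its lowest located minimum, right-hand side less left-hand side.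

The isobutyl member has a reaction energy of 3.2 kcal/mol in the gas phase, the phenoxy member one of 4.0 kcal/mol: too close to call, the difference being 0.8 kcal/mol.

Taken in a conductor-like polarizable continuum model of acetonitrile, the reaction energy is 3.2 kcal/mol in the isobutyl member's case and 4.3 kcal/mol in the phenoxy member's; the isobutyl member's reaction energy is the lower of the two, by 1.1 kcal/mol.

Run the phenoxy member's reaction forwards and the isobutyl member's backwards, on paper: the energy of that exchange is the phenoxy member's reaction energy less the isobutyl member's.

Putting the conductor-like model of acetonitrile in place of the gas phase shifts the isobutyl member's reaction energy by 0.0 kcal/mol and the phenoxy member's by +0.3 kcal/mol; the difference reads +0.8 kcal/mol in the gas phase and +1.1 kcal/mol in the conductor-like model of acetonitrile and so changes by 0.3 kcal/mol.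

In this class, where 241 pairs of 183 reactions are counted, a reaction energy shifts by 0.1 kcal/mol in the median, a difference by 0.2 kcal/mol (sizes only); eight in ten differences change by 0.5 kcal/mol at most; a lower member can be named in the gas phase in 133 pairs: in the conductor-like model of acetonitrile the same member is lower in 122, the other in none, and the call is too close in 11; this pair was itself counted.

If a further pair from the class is to be judged, the difference in the conductor-like model of acetonitrile can be put equal to the one in the gas phase, a rule that is off by 0.5 kcal/mol or less eight times out of ten; of the 133 ranked pairs the ranking survives in 122; single reaction energies are shifted no more than differences in this class: 0.1 kcal/mol against 0.2 kcal/mol in the median; the 0.5 kcal/mol reflects how the differences scatter, not how accurate the continuum model is.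

For this pair the rule is off by 0.3 kcal/mol, a miss within the 0.5 kcal/mol that covers eight pairs in ten; and a ranking is possible in the conductor-like model of acetonitrile (the isobutyl member lower) but not in the gas phase.

How often such an estimate holds was counted on some computed cases of the class; for further cases it may hold less often.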